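`C[N:6]([C:1](OCC#N)=[O:2])[Si:3](C)(C)C>>C/[N:6]=[C:1](\OCC#N)[O:2][Si:3](C)(C)C`

`CO[C:1](=[O:2])[N:6](C)[Si:3](C)(C)C>>CO/[C:1]([O:2][Si:3](C)(C)C)=[N:6]\C`

Read from left to right, both reactions drawn here are of one class: each is a 1,3-shift of a silyl group from nitrogen to oxygen.

The single change between the two structures is the group on the oxygen of C1 that is drawn with a single bond on both sides: a cyanomethyl group in the cyanomethyl member, a methyl group in the methyl member. That oxygen is a neighbour of C1 and has no bond that forms or breaks. The changed group is therefore on no atom that gains or loses a bond, nor next to one, but further off. Each reactant is a carbamate: C1 carries a double bond to O2, a single bond to N6 and that substituted oxygen, while N6 bears a methyl group and the trimethylsilyl group, attached through Si3. The methyl group on N6 and the three methyl groups on Si3 are common to both members. In both reactions Si3-O2 forms and Si3-N6 breaks. N6-C1 rises to a double bond, and C1-O2 drops to a single bond. Each product has N6 with its methyl group, doubly bonded to C1, and O2 carrying the trimethylsilyl group. The substituted oxygen remains on C1 with its group intact, and in the cyanomethyl member the cyano group is drawn alike on both sides. No ring is drawn in any of the four molecules.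

Every barrier below is an electronic energy in the gas phase; a barrier means, for both members, the height above the reactant at its lowest located minimum; the geometries come from B3LYP-D3(BJ)/def2-SVP for both levels; at 1.0 kcal/mol or less a gap counts as too close to call.

At B3LYP-D3(BJ)/def2-SVP the calculation gives 26.2 kcal/mol for the cyanomethyl member and 24.2 kcal/mol for the methyl member; between the two lies a gap of 2.0 kcal/mol, the methyl member being the lower.

At B3LYP-D3(BJ)/def2-TZVP, the cyanomethyl member has a barrier of 25.5 kcal/mol and the methyl member one of 23.6 kcal/mol, a gap of 1.9 kcal/mol with the methyl member as the lower.

The change from B3LYP-D3(BJ)/def2-SVP to B3LYP-D3(BJ)/def2-TZVP moves the cyanomethyl member's barrier by -0.7 kcal/mol and the methyl member's by -0.6 kcal/mol: the gap (the methyl member's barrier less the cyanomethyl member's) goes from -2.0 kcal/mol to -1.9 kcal/mol and so moves by 0.1 kcal/mol.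

For the 244 pairs counted in this class, which 171 reactions make up, the sizes of the moves have these medians: 0.5 kcal/mol for a barrier, 0.2 kcal/mol for a gap; for eight of ten gaps the move is 0.4 kcal/mol or less; 162 of the pairs have a gap that is called at B3LYP-D3(BJ)/def2-SVP: at B3LYP-D3(BJ)/def2-TZVP the order is kept in 150 of these, turned round in none and too close to call in 12; the count holds this pair too.

Should a further pair of this class come up, the estimate of the gap at B3LYP-D3(BJ)/def2-TZVP is the gap at B3LYP-D3(BJ)/def2-SVP, to within 0.4 kcal/mol in eight cases of ten; a barrier by itself moves by 0.5 kcal/mol in the median, at least twice as far as a gap (0.2 kcal/mol); these numbers are on the change of level alone, not on how true either level is.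

Worked on this pair: a move of 0.1 kcal/mol, within the 0.4 kcal/mol that eight of ten keep; and the order stands: the lower barrier is the methyl member's at B3LYP-D3(BJ)/def2-SVP and at B3LYP-D3(BJ)/def2-TZVP.

How often such an estimate holds was counted on some computed cases of the class; for further cases it may hold less often.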